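Question: for the step `[H]/[N:8]=[C:6](\N)[N:9](N)[NH:1][CH:2]=C>>C=[CH:2][NH:8][C-:6](N)[N+:9](=[NH2+])[NH-:1]`, how high is the barrier at each of the levels applied to the saddle point and its two minima, and by how much does the number move against the level of the geometry?

Answer. Start from the reactant `[H]/[N:8]=[C:6](\N)[N:9](N)[NH:1][CH:2]=C`. N1 is an amine nitrogen that carries one hydrogen and sits between N9 and the vinyl carbon C2. N9 also bears an amino group and is bonded to the amidine carbon C6. C6 holds a further amino group and a double bond to the imine nitrogen N8, which carries one hydrogen. In the product `C=[CH:2][NH:8][C-:6](N)[N+:9]([NH-:1])=[NH2+]` the vinyl group has changed its nitrogen. C2-N8 forms and N1-C2 breaks, so the vinyl carbon migrates from N1 to N8. C6-N8, drawn double in the reactant, drops to a single bond, and the bond from N9 to its amino nitrogen, drawn single, rises to a double bond. As drawn, the product carries formal charges on C6, N9, N1 and the former amino nitrogen on N9. At the saddle point the reacting atoms N1, C2, N8, C6 and N9 form a ring of five atoms.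

Geometries and frequencies of the saddle point and of the minima on both sides come from B3LYP-D3(BJ)/def2-SVP; the other levels are single points on these structures. What does the migration cost at each level, what separates the two minima, and how far does each change of level move the barrier?

On the convention, energies are given in electronic energy at B3LYP-D3(BJ)/def2-SVP in the gas phase, unless something else is named, and a barrier is counted from the minimum at the reactant end of the path. For the barrier, with the saddle point and the minima on both sides kept as optimised at B3LYP-D3(BJ)/def2-SVP, the barrier in electronic energy above the minimum at the reactant end of the path in the gas phase comes to 49.3 kcal/mol at B3LYP-D3(BJ)/def2-SVP, 49.7 kcal/mol at B3LYP/def2-SVP, 50.3 kcal/mol at M06-2X/def2-TZVP and 49.6 kcal/mol at ωB97M-V/def2-TZVP.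

The reaction energies come next, in the same order of levels. At the geometry's own level the calculation finds a 31.7 kcal/mol reaction energy in electronic energy between the minima at the two ends of the path at B3LYP-D3(BJ)/def2-SVP in the gas phase. With the dispersion term left off the result is a 31.4 kcal/mol reaction energy in electronic energy between the minima at the two ends of the path at B3LYP/def2-SVP//B3LYP-D3(BJ)/def2-SVP in the gas phase. The third level yields a 33.6 kcal/mol reaction energy in electronic energy between the minima at the two ends of the path at M06-2X/def2-TZVP//B3LYP-D3(BJ)/def2-SVP in the gas phase. The fourth level returns a 35.2 kcal/mol reaction energy in electronic energy between the minima at the two ends of the path at ωB97M-V/def2-TZVP//B3LYP-D3(BJ)/def2-SVP in the gas phase.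

Now the shifts of the barrier against the geometry's own level. In electronic energy in the gas phase, the change from B3LYP-D3(BJ)/def2-SVP to B3LYP/def2-SVP//B3LYP-D3(BJ)/def2-SVP moves the barrier, counted from the minimum at the reactant end of the path, by 0.4 kcal/mol, which counts as about the same. In electronic energy in the gas phase, the change from B3LYP-D3(BJ)/def2-SVP to M06-2X/def2-TZVP//B3LYP-D3(BJ)/def2-SVP moves the barrier, counted from the minimum at the reactant end of the path, by 1.0 kcal/mol, which counts as about the same. In electronic energy in the gas phase, the change from B3LYP-D3(BJ)/def2-SVP to ωB97M-V/def2-TZVP//B3LYP-D3(BJ)/def2-SVP moves the barrier, counted from the minimum at the reactant end of the path, by 0.3 kcal/mol, which counts as about the same.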